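`[CH:9]#[CH:7].Fc1ccccc1[S:5][OH:8]`

C9-H8 and C7-S5 have to be made and O8-H8 has to be broken in the reaction `[CH:9]#[CH:7].Fc1ccccc1[S:5][OH:8]>>Fc1ccccc1[S@:5]([CH:7]=[CH2:9])=[O:8]`. On the left stand two molecules. In one, C7 and C9 are the two carbons of a triple bond, each with a hydrogen of its own. In the other, S5 carries the fluorinated benzene ring and O8, and O8 carries H8. The fluorine stands on the ring carbon next to the one that holds S5.

The step drawn here, read from left to right, is a syn addition of a sulfenic acid to an alkyne over five centres, giving the vinyl sulfoxide.

Read along the chain of change, the atoms are H8, O8, S5, C7 and C9. On the right, the former H8 stands on C9, C7 stands on S5, and C9-C7 is drawn as a double bond where the left side draws a triple one. C9 there holds two hydrogens, one of them the former H8, and C7 holds one. The sulfur-oxygen link is drawn single on the left and double on the right. The bond from S5 to the ring is drawn alike on both sides.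

Two conventions hold from here on: unless the sentence names something else, read every energy as electronic energy at B3LYP-D3(BJ)/def2-SVP in the gas phase and every barrier as measured from the complex of the two partners, and the bond orders are of Wiberg's kind, in the IAO basis. The atoms to look at are H8, C9, C7 and S5. 26% of the way along the stretch of the path in which the bonds change, the electronic energy at B3LYP-D3(BJ)/def2-SVP in the gas phase lies 10.3 kcal/mol above the complex of the two partners; C9-H8 measures 1.74 Å (bond order 0.12), C7-S5 measures 2.54 Å (0.16), O8-H8 measures 1.01 Å (0.73).

Where on this path does the transition state lie? The transition state lies at 48% of the stretch of the path in which the bonds change. Judged by how far the bond changes have come, the transition state is early.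

How high is that transition state? The calculation arrives at a barrier that comes to 15.1 kcal/mol in electronic energy above the complex of the two partners at B3LYP-D3(BJ)/def2-SVP in the gas phase. Beside it stands a barrier that comes to 18.9 kcal/mol in electronic energy above the complex of the two partners at ωB97M-V/def2-TZVP//B3LYP-D3(BJ)/def2-SVP in the gas phase.

What do the three bonds measure at that saddle point? 48% of the way along the stretch of the path in which the bonds change, the electronic energy at B3LYP-D3(BJ)/def2-SVP in the gas phase lies 15.1 kcal/mol above the complex of the two partners; C9-H8 measures 1.45 Å (bond order 0.36), C7-S5 measures 2.37 Å (0.38), O8-H8 measures 1.17 Å (0.51).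

How does O8-H8 stand there beside C9-H8? At the transition state, O8-H8 and C9-H8 are about equally far along. Along the path the bonds change in one stage.

Which lengths do C9-H8, C7-S5 and O8-H8 have near the close of that stretch? 96% of the way along the stretch of the path in which the bonds change, the electronic energy at B3LYP-D3(BJ)/def2-SVP in the gas phase lies 13.0 kcal/mol below the complex of the two partners; C9-H8 measures 1.10 Å (bond order 0.89), C7-S5 measures 1.99 Å (0.77), O8-H8 measures 1.97 Å (0.04).

From the point at 96% of that stretch the energy has 6.6 kcal/mol yet to fall to the minimum at the product end of the path. The step as a whole comes to a reaction energy of -19.6 kcal/mol in electronic energy between the minima at the two ends of the path at B3LYP-D3(BJ)/def2-SVP in the gas phase.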